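What did the forecaster have to go on? Only the drawn structures, the list of bonds that change, and the method to be used. It saw no geometry of the saddle point and no energy.

What do the structures say by themselves? The reactants are `[CH2:4]=[C:8]=[CH2:7]` and `[CH:3]#[CH:2]`, and the product is the single molecule `[CH2:2]=[CH:3][CH2:7][C:8]#[CH:4]`. Between the two drawings C2-H4 forms, C7-C3 forms and C4-H4 breaks. C8-C4, drawn double in the reactant, rises to a triple bond in the product. C7-C8 drops to a single bond, and C2-C3, drawn triple, drops to a double bond. The reacting atoms C4, C8, C7, C3, C2 and H4 make a ring of six atoms at the transition state.

How high did the forecaster think the barrier would be? The forecaster reasoned that the three allene carbons should have to bend so that H4 and C7 could both reach the other molecule. It expected that bending to add to the cost. The forecaster judged the bond from C4 to H4 to be a strong one, and it thought that the two-carbon partner would bring no help of its own. Against this, the forecaster argued that a markedly exothermic exchange of pi bonds for sigma bonds should pull the barrier down. It expected a value like that of related hydrogen-shifting additions to a triple bond.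

What did it think of the geometry? The forecaster expected the new carbon-carbon contact to stay clearly longer than a normal bond. It pictured H4 as closer to its donor C4 than to C2, so that the new bond to C2 should be stretched. The forecaster inferred an early transition state, since it thought the hydrogen would be little transferred and the reaction exothermic.

Bond orders (Wiberg, IAO basis) and IAO charges are ours, at B3LYP-D3(BJ)/def2-SVP on the geometries of the RGD1 data set. The saddle point and the energies are that set's own: electronic energies at B3LYP-D3/TZVP in the gas phase, each side as the set optimised it, each molecule on its own. The set assigned the saddle point to this reaction with a trained classifier, and it reports no path followed from it at a DFT level.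

How close are the two carbon atoms at the saddle point? The optimised structure has a C7-C3 distance of 2.10 Å at the transition state. On that contact, the forecast of 2.10 Å for C7-C3 is exactly the calculated value and counts as a hit.

Where does the hydrogen sit? The geometry shows a C2-H4 distance of 1.58 Å and a C4-H4 distance of 1.23 Å. For the new bond to hydrogen, the forecast of 1.55 Å for C2-H4 is 0.03 Å shorter than the calculated value and counts as a hit.

What do the bond orders add? In the calculation, the bond order of C7-C3 at the transition state, 0.42, is larger than that of C2-H4, 0.30, and the breaking bond keeps a bond order of 0.61 for C4-H4 at the transition state. The three bonds that only change their order come out with a bond order of 2.21 for C8-C4, a bond order of 1.55 for C7-C8 and a bond order of 2.50 for C2-C3.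

How far has each bond come? Bond by bond: C2-H4 stands at 32% of its change in bond order, C7-C3 stands at 42% of its change in bond order, and C4-H4 stands at 35% of its change in bond order. At the transition state, C4-H4 and C2-H4 are about equally far along. On average the three forming and breaking bonds stand at 36% of their change in bond order at the transition state. The blind forecast that the transition state would be early holds: the transition state is early.

What are the energies? The two sides differ by a reaction energy of -34.0 kcal/mol. The way back has a reverse barrier of 67.0 kcal/mol above the product. The forward step has a 32.9 kcal/mol barrier above the separate reactants. Here the blind forecast of 35.0 kcal/mol for the barrier lies 2.1 kcal/mol over the calculated value.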